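At the reactant end of the path, before any bond has started to change, the reaction is drawn as `Br[C:7]#[N+:4][O-:9].C[C@H](Br)[CH:5]=[O:6]>>C[C@H](Br)[C@@H:5]1[O:9][N:4]=[C:7](Br)[O:6]1`.

What are the two molecules? One is `[O-:9][N+:4]#[C:7]Br`, in which C7 carries a bromine atom and a triple bond to N4, and N4 carries O9. As drawn, N4 has a formal positive charge and O9 a formal negative charge. The other is the aldehyde `C[C@H](Br)[CH:5]=[O:6]`, in which C5 is double-bonded to O6, bears one hydrogen, and is joined to a carbon that holds a bromine atom, a methyl group and a hydrogen. That neighbouring carbon is a stereocentre as drawn.

The step drawn here, read from left to right, is a 1,3-dipolar cycloaddition of a nitrile oxide to a carbonyl group.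

Which atoms meet? The labels pair the two ends of the unit C7, N4, O9 with the two atoms of the carbonyl group. C7-O6 forms, and O9-C5 forms. Two new bonds therefore arise in the same step, and each joins one molecule to the other.

What becomes of the multiple bonds? C7-N4 drops from a triple bond to a double bond. O6-C5 drops to a single bond. The formal charges on N4 and O9 are gone from the drawn product.

What does the product look like? It is `C[C@H](Br)[C@@H:5]1[O:9][N:4]=[C:7](Br)[O:6]1`, with a ring that runs from C5 through O9, N4, C7 and O6 back to C5. In this ring, C7 is double-bonded to N4, singly bonded to O6, and still holds its bromine atom. C5 is now bonded to both ring oxygens, keeps its hydrogen and its carbon neighbour, and is a new stereocentre as drawn.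

What stands at the reacting atoms? C7 bears bromine, and C5 bears hydrogen. Next to C5 stands the carbon with the second bromine atom and the methyl group. N4, O6 and O9 carry no substituent of their own. Both carbon-bromine bonds stay in place from one end of the drawn reaction to the other.

At B3LYP-D3(BJ)/def2-SVP in the gas phase: electronic energies, counted from the complex of the two partners; a bond's progress is the share made of its change in Wiberg bond order between the path's two ends. 14.8 kcal/mol is the barrier, -30.5 kcal/mol the reaction energy. At the saddle point C7-O6 measures 1.97 Å (bond order 0.30) and O9-C5 measures 2.16 Å (bond order 0.28).

At the saddle point the two forming bonds have come 28% of their way on the mean; its class, 50 steps computed alike, has a median of 30%, with eight of ten from 27% to 31%: this step lies at the lower edge of that span, within a point of its end. Cut in two at their median reaction energy, -28.4 kcal/mol, these steps part so: the more downhill half has its saddle points at a median of 29%, the other half at 31%: in this class the bonds have come less far at the saddle points of the more downhill steps; this step is of the more downhill half. Three classes, computed alike and ordered by their median reaction energies, each with that median and, behind it, the median of how far the bonds have come at its saddle points: 78 steps of the kind an oxidation of a sulfide or thiophene at sulfur by a peracid: -41.9 kcal/mol, 26%; this step's own class, 50 steps: -28.4 kcal/mol, 30%; 256 steps of the kind a loss of dinitrogen from a 2,5-disubstituted tetrazole to a nitrile imine: +19.1 kcal/mol, 68%. Eight of ten or more of the steps of this step's class keep within 3 points of its median; allow for as much on a next step of the class; less far the more downhill that next step is. This step's reaction energy is better taken from ωB97M-V/def2-TZVP, which on the same geometries gives -40.7 kcal/mol. At ωB97M-V/def2-TZVP the median reaction energy for this step's class would be about -38 kcal/mol in place of -28.4 kcal/mol. At ωB97M-V/def2-TZVP the median reaction energy for the oxidation of a sulfide or thiophene at sulfur by a peracid would be about -52 kcal/mol in place of -41.9 kcal/mol.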